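What happens to this ring closure when the 2-chlorophenyl group on the aldehyde carbon is replaced by an acetoxymethyl group?

Let us begin with the drawings. In `CS/[CH:8]=[CH:1]/[CH:3]=[CH2:5].Clc1ccccc1[CH:2]=[O:9]>>CS[C@H:8]1[CH:1]=[CH:3][CH2:5][O:9][C@@H:2]1c1ccccc1Cl` the aldehyde carbon C2 carries the 2-chlorophenyl group and is doubly bonded to its oxygen O9. In `CS/[CH:8]=[CH:1]/[CH:3]=[CH2:5].CC(=O)OC[CH:2]=[O:9]>>CS[C@H:8]1[CH:1]=[CH:3][CH2:5][O:9][C@@H:2]1COC(C)=O` the same carbon carries the acetoxymethyl group, and the diene, with its methylthio group on C8 and its methylene end C5, stays as it was. So the one change sits directly on a reacting atom, C2. C8-C2 forms there, C5-O9 forms at the neighbouring oxygen, and the six atoms C8, C1, C3, C5, O9 and C2 close into a ring.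

Three questions are open. How high is the barrier for each member, what does each new bond look like at the transition state, and where does the step end?

As a convention for the energies, unless something else is named, an energy here is an electronic energy at ωB97M-V/def2-TZVP on geometries from B3LYP-D3(BJ)/def2-SVP in the gas phase and a barrier is counted from the separated molecules. Each member's transition state is the exo one; the endo paths are not compared here. Now the barriers. In the calculation, going from the 2-chlorophenyl member to the acetoxymethyl member lowers the barrier in electronic energy above the separated molecules at ωB97M-V/def2-TZVP//B3LYP-D3(BJ)/def2-SVP in the gas phase by 1.1 kcal/mol, from 26.6 kcal/mol to 25.5 kcal/mol.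

Next come the two transition states, one bond at a time. One note for the bonds: bond orders are Wiberg bond orders in the IAO basis, at B3LYP-D3(BJ)/def2-SVP. The group stands on C2. The bond to ask about now is C8-C2. How long is it in each member? C8-C2 at the transition state of the acetoxymethyl member, 2.09 Å, is shorter than that bond at the transition state of the 2-chlorophenyl member, 2.27 Å. And how far has it come on its way to the product? The share of its change in bond order that C8-C2 has made at the transition state of the acetoxymethyl member, 47%, is larger than that at the transition state of the 2-chlorophenyl member, 35%.

Now turn to the other new bond, C5-O9, which joins the oxygen beside C2 to the methylene end of the diene. What is its length at the transition state? C5-O9 at the transition state of the acetoxymethyl member, 1.95 Å, is longer than that bond at the transition state of the 2-chlorophenyl member, 1.80 Å. And its share of the change? The share of its change in bond order that C5-O9 has made at the transition state of the 2-chlorophenyl member, 54%, is larger than that at the transition state of the acetoxymethyl member, 43%.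

Where does each transition state stand on the path? The transition state is central in both members. And where does the step end once the ring is closed? The calculation finds that the reaction energy in electronic energy between the separate, relaxed molecules of the two sides at ωB97M-V/def2-TZVP//B3LYP-D3(BJ)/def2-SVP in the gas phase for the 2-chlorophenyl member, -24.8 kcal/mol, is higher than that for the acetoxymethyl member, -27.5 kcal/mol. For a second view of the barriers, the barrier in electronic energy above the separated molecules at B3LYP-D3(BJ)/def2-SVP in the gas phase for the 2-chlorophenyl member, 19.1 kcal/mol, is higher than that for the acetoxymethyl member, 17.9 kcal/mol.

Does the C5-O9 distance at the transition state go along with the barrier here?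

In this pair the lower barrier in electronic energy above the separated molecules at ωB97M-V/def2-TZVP//B3LYP-D3(BJ)/def2-SVP in the gas phase goes with the longer C5-O9 distance at the transition state.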